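Which bonds have to be made and broken, atom by atom, in `[N-:8]=[N+:4]=[O:2].CCOC(=O)[CH:7]=[C:3](C)C>>CCOC(=O)[C@H:7]1[N:8]=[N:4][O:2][C:3]1(C)C`? The step drawn here, read from left to right, is a 1,3-dipolar cycloaddition of nitrous oxide to an alkene. The two bonds to be made are O2-C3 and N8-C7, each joining one end of nitrous oxide to one carbon of the alkene. No bond is lost outright: O2-N4 drops to a single bond, and C3-C7 drops to a single bond. On the left stands nitrous oxide, a chain of three atoms, N8, N4 and O2, drawn with two double bonds, a formal negative charge on N8 and a formal positive charge on N4. Beside it stands the alkene, an ethyl ester whose carbonyl carbon is bonded to C7. C7 carries one hydrogen and is double-bonded to C3, and C3 carries two methyl groups. On the right stands one molecule with no formal charges, built on a five-membered ring of C7, N8, N4, O2 and C3, whose one ring double bond lies between the two nitrogen atoms. The ethyl ester group and a hydrogen sit on C7, a stereocentre drawn in one configuration, and the two methyl groups sit on C3. All energies are electronic energies in the gas phase; both levels are run on one set of geometries, from B3LYP-D3(BJ)/def2-SVP; a reaction energy is the difference between the separate, relaxed molecules of the two sides. The reaction energy of this step is -6.6 kcal/mol at M06-2X/def2-TZVP, -9.2 kcal/mol at ωB97M-V/def2-TZVP, a shift of -2.6 kcal/mol. In this class, with 152 steps counted, the median shift is -2.5 kcal/mol, with eight of ten between -3.0 kcal/mol and -1.8 kcal/mol; among those counted, this step lies inside that span. Given a further step of the class, the estimate of the reaction energy at ωB97M-V/def2-TZVP is the value at M06-2X/def2-TZVP less 2.5 kcal/mol, usually to within 0.7 kcal/mol (how far that span reaches from its median); it is the shift's spread that the margin measures: how near either level comes to the true value is another matter. Applied to this step, the rule turns -6.6 kcal/mol into -9.1 kcal/mol (less 2.5 kcal/mol), against -9.2 kcal/mol at ωB97M-V/def2-TZVP, a gap of 0.1 kcal/mol, inside the margin.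

How often such an estimate holds was counted on some computed cases of the class; for further cases it may hold less often.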